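What happens, bond by bond, when this four-membered ring opens, and what barrier do I allow for on the next one of its kind?

Start with the drawing and with what sits on the reacting atoms: `Oc1ccc([C@H:7]2[CH:4]=[CH:6][CH2:5]2)cc1>>Oc1ccc(/[CH:7]=[CH:4]/[CH:6]=[CH2:5])cc1`. As drawn, from left to right, this step is an electrocyclic ring opening of a cyclobutene.

The reactant holds a four-membered carbon ring, running C7, C4, C6, C5 and back to C7. C7 is the substituted ring carbon: it bears one hydrogen and a para-hydroxyphenyl group, and it is the one stereocentre of the molecule. C5 is the methylene of the ring, with two hydrogens and no substituent. C4 and C6 each bear one hydrogen, and the double bond of the ring joins them. The hydroxyl group stands para to the benzene carbon attached to C7, and neither that group nor the benzene ring has a bond among those that change.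

Now take the changes in the ring. C7-C5, the bond between the two saturated ring carbons, breaks. No new bond forms between atoms that were apart in the reactant; the other three changes are changes of order along the same carbon skeleton. C7-C4 rises to a double bond. C6-C5 rises to a double bond. C4-C6 drops to a single bond.

What is new in the product is an open chain of four carbons with two double bonds linked by a single bond: C7 bears the aryl group and one hydrogen on a double bond drawn trans, and C5 ends the chain as a methylene.

Geometries from B3LYP-D3(BJ)/def2-SVP; on them electronic energies in the gas phase, barriers from the reactant at its lowest located minimum. +4.1 kcal/mol: by so much this step's barrier moves from B3LYP-D3(BJ)/def2-SVP, 26.5 kcal/mol, to ωB97M-V/def2-TZVP, 30.6 kcal/mol. Of its class 208 steps are computed alike: for them that move has a median of +3.4 kcal/mol, and eight of ten lie between +1.7 kcal/mol and +4.7 kcal/mol: this step lies inside that span. A next step of this class computed alike: its barrier at B3LYP-D3(BJ)/def2-SVP plus the class's median, give or take 1.7 kcal/mol, is what to expect at ωB97M-V/def2-TZVP: it held in eight of ten or more of these steps. On this step itself 26.5 kcal/mol with the median added gives 29.9 kcal/mol, 0.7 kcal/mol from the 30.6 kcal/mol at ωB97M-V/def2-TZVP: within that allowance.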